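Here is the step, and as you read it, keep your eye on the groups around the reacting atoms: `C=[C:7]1[O:8][C:3](=O)[C@:5]1(C)c1cccnc1>>C=[C:7]=[O:8].C[C:5](c1cccnc1)=[C:3]=O`. As drawn, from left to right, this step is a [2+2] cycloreversion of a 4-alkylidene beta-lactone to two ketenes.

What do you see on the left? You see a four-membered ring, running C7, O8, C3, C5 and back to C7. What sits on C5? It carries a methyl group and a pyridine ring, attached through the carbon meta to the pyridine nitrogen. Its two other neighbours are the ring atoms C3 and C7. That makes four different substituents, with no hydrogen, and C5 is a stereocentre drawn in one configuration. And C3? It carries a carbonyl oxygen outside the ring, and with O8 beside it, you have the ester group. C7 carries a methylene end through an exocyclic double bond, and O8 links C7 to C3.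

Now, which bonds change? Two ring bonds break, C5-C7 and C3-O8. They stand on opposite sides of the ring and share no atom, so the ring opens into two fragments. What happens to the other two ring bonds? C5-C3 rises to a double bond, and O8-C7 rises to a double bond.

What do you have on the right, then? One product is the unsubstituted ketene, in which C7 now bears two double bonds, one to the methylene end and one to O8. The other is a ketene in which C3 now bears two double bonds, one to C5 and one to its own oxygen. C5 keeps its methyl group and its pyridine ring, and it is a stereocentre no longer.

In this class one molecule passes through the saddle point; level, geometries and harmonic frequencies: B3LYP-D3(BJ)/def2-SVP, gas phase; both barriers count from the reactant at its lowest located minimum. Added here is the change in zero-point energy, the energy that a molecule's vibrations keep even at absolute zero. The barrier goes from 47.6 kcal/mol in electronic energy to 45.0 kcal/mol with zero-point energy: by -2.6 kcal/mol. In the 55 reactions counted for this class the median correction is -2.8 kcal/mol, four in five from -3.1 kcal/mol to -2.6 kcal/mol. What to try on a further reaction of the class: take off 2.8 kcal/mol, allow a margin of 0.3 kcal/mol; at least four cases in five stayed inside that. For this reaction the median correction gives 44.8 kcal/mol, the computed barrier 45.0 kcal/mol: a gap of 0.2 kcal/mol, inside the margin.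

How often such an estimate holds was counted on some computed cases of the class; for further cases it may hold less often.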